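`C[N:6](C)[CH:4](C)C.C[C:2](N)=[O:8]`

Among the labelled atoms N6, C4, C2 and O8, two bonds have to be made and one broken in this reaction: `C[N:6](C)[CH:4](C)C.C[C:2](N)=[O:8]>>C[C@@:2](N)([O:8][CH:4](C)C)[N:6](C)C`. A class means here the same pattern of bonds that form, break or change their order, between the same elements; its members are steps of two public data sets, computed anew.

One molecule, `C[N:6](C)[CH:4](C)C`, is a tertiary amine. Its nitrogen, N6, carries two methyl groups and an isopropyl group, and that isopropyl group is attached through C4, a carbon that holds one hydrogen and two methyl groups. N6 bears no hydrogen. The other molecule, `C[C:2](N)=[O:8]`, is acetamide. Its carbonyl carbon, C2, carries a methyl group and an amino group, and O8 is doubly bonded to C2 and bonded to nothing else. The four reacting atoms form two pairs: N6 and C4 are neighbours in the amine, and C2 and O8 are neighbours in the amide.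

In the same step, C4-N6 breaks, N6-C2 forms, C4-O8 forms, and C2-O8 drops to a single bond. At the saddle point the reacting atoms N6, C2, O8 and C4 form a ring of four atoms. No hydrogen changes its place, and the amino group on C2 and all the methyl groups stay on the atoms that carry them.

The isopropyl group has passed from nitrogen to oxygen, and the dimethylamino group has passed to carbon. The product, `C[C@@:2](N)([O:8][CH:4](C)C)[N:6](C)C`, is a single open-chain molecule in which C2 now bears four single bonds, with the new ones going to N6 and to the isopropoxy oxygen O8. C2 is a stereocentre, drawn with one configuration.

On geometries from B3LYP-D3(BJ)/def2-SVP throughout: electronic energies in the gas phase, with barriers from the separated molecules. This step's barrier reads 76.2 kcal/mol at M06-2X/def2-TZVP and 74.3 kcal/mol at ωB97M-V/def2-TZVP, a move by -1.9 kcal/mol. For that change the class's median is -1.0 kcal/mol over 121 steps computed alike; eight of ten lie between -2.4 kcal/mol and -0.1 kcal/mol; this step lies inside that span. What to allow for on a next step of this class computed alike: 1.4 kcal/mol around the barrier at M06-2X/def2-TZVP with the class's median added, as in eight of ten or more of these steps. For this step the sum is 75.2 kcal/mol and the barrier at ωB97M-V/def2-TZVP 74.3 kcal/mol: 0.9 kcal/mol apart, within the allowance; with nothing added the two barriers lie 1.9 kcal/mol apart; this step is one of the 121 steps counted.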